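The exam question: for the step `C[C:3](=O)[CH:7](C)/[CH:5]=[N:2]/C(N)=O>>C[C:3](=O)[N:2](C(N)=O)/[CH:5]=[CH:7]\C`, how high is the barrier, and how far does that number differ from level to level?

The bond C3-N2 forms and the bond C7-C3 breaks. C7-C5 rises to a double bond, and C5-N2 drops to a single bond. Read off the two structures, the acetyl group leaves C7 and ends on N2. The methyl group stays on C7, the aminocarbonyl group stays on N2, and C5 keeps its hydrogen. The carbon-nitrogen double bond of the reactant has given way to a carbon-carbon double bond in the product.

The saddle point of this step was located at B3LYP-D3(BJ)/def2-SVP in the gas phase, and the minima on both sides were optimised at the same level. At the saddle point the reacting atoms C3, N2, C5 and C7 form a ring of four atoms. Every other level below is a single point on those geometries.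

What does the climb to that saddle point come to at the geometry's own level? Does the end of the path lie beneath its start? And what do the other levels give for the same structures?

Barriers are counted from the minimum at the reactant end of the path; unless something else is named they are given in electronic energy, in the gas phase, at B3LYP-D3(BJ)/def2-SVP. The calculation gives a barrier of 42.2 kcal/mol in electronic energy above the minimum at the reactant end of the path at B3LYP-D3(BJ)/def2-SVP in the gas phase. Between reactant and product stands a -11.8 kcal/mol reaction energy in electronic energy between the minima at the two ends of the path at B3LYP-D3(BJ)/def2-SVP in the gas phase.

The next level in line carries the same basis set and leaves the dispersion term out. The single point on the optimised structures comes to a barrier of 43.7 kcal/mol in electronic energy above the minimum at the reactant end of the path at B3LYP/def2-SVP//B3LYP-D3(BJ)/def2-SVP in the gas phase. For the two ends of the path, it has a -10.0 kcal/mol reaction energy in electronic energy between the minima at the two ends of the path at B3LYP/def2-SVP//B3LYP-D3(BJ)/def2-SVP in the gas phase. At B3LYP-D3(BJ)/def2-SVP, in electronic energy, the D3(BJ) dispersion term lowers the barrier, counted from the minimum at the reactant end of the path, by 1.5 kcal/mol.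

The third level brings another functional and another basis set, again as a single point. For the saddle point it yields a barrier of 45.9 kcal/mol in electronic energy above the minimum at the reactant end of the path at ωB97M-V/def2-TZVP//B3LYP-D3(BJ)/def2-SVP in the gas phase. Its figure for the two ends of the path is a -8.2 kcal/mol reaction energy in electronic energy between the minima at the two ends of the path at ωB97M-V/def2-TZVP//B3LYP-D3(BJ)/def2-SVP in the gas phase. In electronic energy in the gas phase, the change from B3LYP-D3(BJ)/def2-SVP to ωB97M-V/def2-TZVP//B3LYP-D3(BJ)/def2-SVP raises the barrier, counted from the minimum at the reactant end of the path, by 3.7 kcal/mol.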